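The forecaster saw the drawn structures, the bonds that change, the level and the medium. It saw no number of the calculation. The reaction as drawn is `C[N:7](C)[C:1](N)(N)[CH2:6][NH2:9]>>C[N:7](C)[CH2:6][C:1](N)(N)[NH2:9]`.

What does the drawing settle? C1 carries the dimethylamino nitrogen N7 and two further amino groups. C6 is a methylene carbon that carries the primary amino nitrogen N9. C1-N9 and C6-N7 form, while C1-N7 and C6-N9 break. The reacting atoms make up a ring of four atoms at the transition state.

How high should the climb be? The forecaster reasoned that two bonds to carbon would have to stretch at one moment and that the nitrogen lone pairs would offer limited help. It expected the two further amino groups on C1 to soften that cost as C1-N7 stretched. The forecaster thought that the four-membered arrangement and the two bonds in flux would still exact a price.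

How long should the forming bonds be at the transition state? The forecaster reasoned that C1 would draw the incoming N9 in strongly and that the dimethylamino nitrogen would sit a little farther out from C6.

Should the transition state lean toward one end of the path? The forecaster pictured C1, C6, N7 and N9 all bridged in a single event. It expected the same groups to end up on the carbon pair and the exchange to be close to thermoneutral. The forecaster concluded that the transition state would be central.

The calculation takes over here, with the height of the climb. The level is M06-2X/def2-TZVP//B3LYP-D3(BJ)/def2-SVP in the gas phase and the energies are given in electronic energy, unless something else is named; a barrier is counted from the minimum at the reactant end of the path. For `CN(C)C(N)(N)CN` going over to `CN(C)CC(N)(N)N`, the calculation gives a 95.7 kcal/mol barrier in electronic energy above the minimum at the reactant end of the path at M06-2X/def2-TZVP//B3LYP-D3(BJ)/def2-SVP in the gas phase. The blind forecast of 45.0 kcal/mol for the barrier in electronic energy above the minimum at the reactant end of the path at M06-2X/def2-TZVP//B3LYP-D3(BJ)/def2-SVP in the gas phase came out 50.7 kcal/mol too low.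

Where do the forming bonds stand? The path ends with C1-N9 at 1.46 Å at the product end of the path and C6-N7 at 1.44 Å. At the transition state, the optimised structure has C1-N9 at 2.36 Å at the transition state. The forecast of 2.08 Å for C1-N9 came out 0.28 Å too short. The partner bond in the same structure comes in with C6-N7 at 1.98 Å. The forecast of 2.15 Å for C6-N7 came out 0.17 Å too long.

And the bonds that break? The path starts with C1-N7 at 1.49 Å at the reactant end of the path and C6-N9 at 1.45 Å. The saddle point then holds C1-N7 at 2.46 Å at the transition state and C6-N9 at 1.99 Å.

How far has each bond come at the transition state? Bond orders are Wiberg bond orders in the IAO basis and charges are IAO charges, at B3LYP-D3(BJ)/def2-SVP. Among the bonds that form, C1-N9 has made 14% of its change in bond order at the transition state, and C6-N7 has made 39% of its change in bond order. Among the bonds that break, C1-N7 has made 92% of its change in bond order, and C6-N9 has made 61% of its change in bond order. On average the four forming and breaking bonds stand at 52% of their change in bond order. The blind forecast that the transition state would be central holds: this is a central transition state.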